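The bonds to be made in `FC(F)(F)Oc1ccc([C:1]#[N+:8][S-:6])cc1.Cl[C:4]#[CH:9]>>FC(F)(F)Oc1ccc(-[c:1]2[n:8][s:6][cH:9][c:4]2Cl)cc1` are C1-C4 and S6-C9, and no bond has to be broken outright; the two bonds that change without being cut are the triple bonds C1-N8 and C4-C9. As drawn, from left to right, this step is a 1,3-dipolar cycloaddition of a nitrile sulfide to an alkyne. The nitrile sulfide is a chain of three atoms, C1, N8 and S6, with a formal positive charge on N8 and a formal negative charge on S6. C1 is the carbon end of the chain and carries a benzene ring; the para position of that ring, relative to C1, bears a trifluoromethoxy group, attached through its oxygen. S6 is the other end of the chain and carries nothing beyond its bond to N8. The alkyne has two carbons: C4, which bears a chlorine atom, and C9, which bears a hydrogen atom. Each end of the chain meets one end of the alkyne: C1 bonds to the chlorine-bearing C4, and S6 bonds to the hydrogen-bearing C9. N8, the middle atom of the chain, takes no new partner. The product holds a new five-membered ring of one nitrogen, one sulfur and three carbons, and its formal charges are gone. In that ring C1 bears the aryl group, C4 the chlorine atom and C9 the hydrogen atom, while S6 is bonded to N8 and C9. C1-N8 and C4-C9 are drawn there as ring bonds, each of them a double bond in one Kekulé form. Electronic energies in the gas phase, barriers from the separated molecules; both levels on geometries from B3LYP-D3(BJ)/def2-SVP. From B3LYP-D3(BJ)/def2-SVP to B3LYP-D3(BJ)/def2-TZVP this step's barrier goes from 8.3 kcal/mol to 10.5 kcal/mol: by +2.2 kcal/mol. Over 298 steps of the class, computed alike, that change has a median of +2.4 kcal/mol; its middle eight tenths run from +1.8 kcal/mol to +3.4 kcal/mol: this step lies inside that span. In eight of ten or more of these steps the class's median, added to the barrier at B3LYP-D3(BJ)/def2-SVP, gave the barrier at B3LYP-D3(BJ)/def2-TZVP to within 1.0 kcal/mol: on a next step of the class computed alike allow for that much. On this step itself 8.3 kcal/mol with the median added gives 10.7 kcal/mol, 0.2 kcal/mol from the 10.5 kcal/mol at B3LYP-D3(BJ)/def2-TZVP: within that allowance.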